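In `C1CO[B:3]([CH2:7][CH:5]=[CH2:9])O1.CCC[CH:2]=[O:8]>>CCC[C@@H:2]([CH2:9][CH:5]=[CH2:7])[O:8][B:3]1OCCO1`, the bonds to be made are C9-C2 and B3-O8, and the bond to be broken is C7-B3. As drawn, from left to right, this step is an allylboration of an aldehyde. The boron partner `[CH2:9]=[CH:5][CH2:7][B:3]1OCCO1` is the cyclic allylboronic ester of ethylene glycol, and the aldehyde `CCC[CH:2]=[O:8]` is butanal. B3 stands in a five-membered ring with two oxygens and two methylene carbons, and its remaining bond goes to the methylene carbon C7 of the allyl group. C5 carries one hydrogen and joins C7 to the terminal methylene carbon C9. C2 carries one hydrogen and a propyl chain and is doubly bonded to O8. O8-C2 drops to a single bond, C9-C5 drops to a single bond, and C5-C7 rises to a double bond. The allyl group is attached through C9 in the product `[CH2:7]=[CH:5][CH2:9][C@H:2](CCC)[O:8][B:3]1OCCO1`, and C7 is its terminal methylene carbon. C2 there is a stereocentre bearing hydrogen, the propyl chain, C9 and O8, and B3 carries three oxygens. At the saddle point the reacting atoms B3, C7, C5, C9, C2 and O8 form a ring of six atoms, in a boat. Barriers are told in electronic energy, at B3LYP-D3(BJ)/def2-SVP; nothing was optimised in a solvent model: the gas-phase geometries are kept, and the energy in such a model is computed on them as they are; each barrier stands above the separated molecules. From the gas phase to a conductor-like polarizable continuum model of toluene this step's barrier goes from 6.8 kcal/mol to 7.8 kcal/mol, a shift of +1.0 kcal/mol with the change of medium. Taking the 56 counted steps of the class together, a median shift of +0.7 kcal/mol is found, and a span of +0.4 kcal/mol to +1.3 kcal/mol for eight of ten; this step belongs to those counted and lies within that span. If a further step of this class is in question, the barrier in the conductor-like model of toluene is estimated as the one in the gas phase plus 0.7 kcal/mol; the margin on that is 0.6 kcal/mol (so far does the span reach from its median); the margin is on the shift alone, not on how true the continuum model is; the margin of this class is larger than half of its median shift (0.6 kcal/mol against 0.7 kcal/mol): in eight of ten counted steps the barrier shifts the same way, by +0.4 kcal/mol at one end and +1.3 kcal/mol at the other. Worked through for this step, 6.8 kcal/mol plus 0.7 kcal/mol equals 7.5 kcal/mol, while the conductor-like model of toluene gives 7.8 kcal/mol, a distance of 0.3 kcal/mol, inside the margin; the barrier in the gas phase, left as it is, lies 1.0 kcal/mol from the value computed in the conductor-like model of toluene.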